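Exam question: starting from the drawn structures, trace how the bonds change in this step, and locate its transition state and its barrier.

Answer: the step as drawn is `COC(=O)c1ccc([C:2]#[CH:1])cc1.C[S:3][OH:7]>>COC(=O)c1ccc([C:2](=[CH2:1])[S@@:3](C)=[O:7])cc1`

On the left stands an alkyne with one hydrogen on its terminal carbon, C1. The inner alkyne carbon, C2, bears a benzene ring, and that ring carries a methyl ester group at the position opposite C2. The second partner has a methyl group on the sulfur S3, and S3 is joined to O7, which carries the hydrogen H7. On the right, C2 bears the same ring and also S3, while C1 carries the former H7 beside its original hydrogen. S3 keeps its methyl group, and O7 is drawn with a double bond to S3.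

The step drawn here, read from left to right, is a syn addition of a sulfenic acid to an alkyne over five centres, giving the vinyl sulfoxide.

Reading the two sides against each other, two bonds form, C1-H7 and C2-S3, and one breaks, O7-H7. C1-C2 is drawn triple on the left and double on the right. The five atoms involved are C1, C2, S3, O7 and H7. Two matters stay open: where on the way the transition state lies, and whether the bonds change together or one after the other.

The numbers that settle these matters need a convention. The setting, unless another is named: electronic energy, B3LYP-D3(BJ)/def2-SVP, the gas phase, with a barrier measured from the complex of the two partners. By bond order is meant the Wiberg bond order in the IAO basis.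

The atoms to look at on the climb are H7, C1, C2 and S3. 24% of the way along the stretch of the path in which the bonds change, the electronic energy at B3LYP-D3(BJ)/def2-SVP in the gas phase lies 10.4 kcal/mol above the complex of the two partners; C1-H7 measures 1.78 Å (bond order 0.11), C2-S3 measures 2.64 Å (0.12), O7-H7 measures 1.00 Å (0.75).

Where does the transition state lie? The transition state is reached at 51% of the stretch of the path in which the bonds change.

How far have the three bonds come at that point? At the transition state the three forming and breaking bonds stand, on average, at 39% of their change in bond order; under 40% counts as early and over 60% as late, so it is early; the per cent of the stretch measures something else, the place on the way.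

How high is the saddle point? The step has a barrier that comes to 15.3 kcal/mol above the complex of the two partners, in electronic energy at B3LYP-D3(BJ)/def2-SVP in the gas phase. Beside it stands a barrier that comes to 19.2 kcal/mol above the complex of the two partners, in electronic energy at ωB97M-V/def2-TZVP//B3LYP-D3(BJ)/def2-SVP in the gas phase.

Do O7-H7 and C1-H7 change together or one after the other? Along the path O7-H7 and C1-H7 change together. At S3, C2-S3 is half changed at 55% of the stretch of the path in which the bonds change.

Look next at H7 and S3 once more. 76% of the way along the stretch of the path in which the bonds change, the electronic energy at B3LYP-D3(BJ)/def2-SVP in the gas phase lies 0.0 kcal/mol above the complex of the two partners; C1-H7 measures 1.12 Å (bond order 0.83), C2-S3 measures 2.22 Å (0.62), O7-H7 measures 1.73 Å (0.10).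

At 76% of that stretch the path is not yet at its end: the energy there lies 17.6 kcal/mol above the minimum at the product end of the path. The calculation finds a reaction energy of -17.6 kcal/mol between the minima at the two ends of the path, in electronic energy at B3LYP-D3(BJ)/def2-SVP in the gas phase. A basis as small as def2-SVP describes oxidised sulfur poorly. B3LYP-D3(BJ)/def2-SVP puts this step's reaction energy too high: on the same geometries ωB97M-V/def2-TZVP gives -24.6 kcal/mol.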